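I start from the drawing: `COc1ccccc1[S@@:6](C)=O.C[C:7](=[O:5])[O:8][OH:2]>>COc1ccccc1[S@@:6](C)(=O)=[O:2].C[C:7]([OH:5])=[O:8]`. The forecaster pictured S6 attacking O2 and H2 moving to O5 in the same step. The step drawn here, read from left to right, is an oxidation of a sulfoxide to a sulfone by a peracid. Partner A is `COc1ccccc1[S@@:6](C)=O`, which bears S6, and partner B is `C[C:7](=[O:5])[O:8][OH:2]`, which bears O2, O5, C7, O8 and H2.

I read the connections before anything else. S6 carries a methyl group, an oxygen and a ring with an ortho methoxy group. O2 is the terminal peroxide oxygen and holds H2. O8 links O2 to C7, and O5 is the carbonyl oxygen on C7. Two bonds form: S6-O2 and H2-O5. Two bonds break: O2-H2 and O2-O8. C7-O5 drops to a single bond, and O8-C7 rises to a double bond. That much is fixed by the structures.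

Now the height of the barrier. The forecaster reasoned that a sulfur already bearing one oxygen should be a weaker nucleophile than a sulfide sulfur. It expected the barrier to sit noticeably above that of a sulfide oxidation. The ortho methoxy group was thought to help slightly. The methyl on the peracid carbon was thought to be a mild donor. The forecaster concluded that these points fixed one figure for the barrier.

Then the shape of the saddle point. The forecaster judged that breaking O2-O8 would be the main event. It expected that bond to be clearly stretched at the saddle point. The proton shift should lag, with O2-H2 only modestly elongated. The forecaster reasoned that the advanced cleavage would balance the lagging proton shift, and it concluded that the transition state would be central.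

I turn to the calculation, and I need its convention before any energy. The level is PBE0-D3(BJ)/def2-TZVP//B3LYP-D3(BJ)/def2-SVP in the gas phase and the energies are given in electronic energy with zero-point energy, unless something else is named; a barrier is counted from the separated molecules. For the whole step I note a reaction energy of -67.8 kcal/mol in electronic energy with zero-point energy between the separate, relaxed molecules of the two sides at PBE0-D3(BJ)/def2-TZVP//B3LYP-D3(BJ)/def2-SVP in the gas phase. How high is the climb? The calculation gives a barrier of 9.6 kcal/mol in electronic energy with zero-point energy above the separated molecules at PBE0-D3(BJ)/def2-TZVP//B3LYP-D3(BJ)/def2-SVP in the gas phase. The blind forecast of 16.0 kcal/mol for the barrier in electronic energy with zero-point energy above the separated molecules at PBE0-D3(BJ)/def2-TZVP//B3LYP-D3(BJ)/def2-SVP in the gas phase was 6.4 kcal/mol too high.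

Who pays for that climb? The electronic distortion energy of partner A at B3LYP-D3(BJ)/def2-SVP in the gas phase, 2.4 kcal/mol, is smaller than that of partner B, 25.2 kcal/mol. The two distorted partners then meet with an electronic interaction energy of -22.1 kcal/mol between the two distorted partners at the transition state at B3LYP-D3(BJ)/def2-SVP in the gas phase.

Now the geometry. I take the peroxide bond. Along O2-O8 I find an O2-O8 distance of 1.43 Å at the reactant end of the path and then an O2-O8 distance of 1.82 Å at the transition state. The forecast of 1.90 Å for O2-O8 was 0.08 Å too long, which counts as a hit.

Then the proton's bond. Along O2-H2 I find an O2-H2 distance of 0.99 Å at the reactant end of the path and then an O2-H2 distance of 1.00 Å at the transition state. The forecast of 1.07 Å for O2-H2 was 0.07 Å too long, which counts as a hit.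

I move to the forming bonds. The optimised structure has an S6-O2 distance of 2.10 Å and an H2-O5 distance of 1.73 Å. The path ends with an S6-O2 distance of 1.48 Å at the product end of the path and an H2-O5 distance of 1.00 Å.

Lengths alone leave one question open: how far has each bond come? I need one more convention for that. By bond order is meant the Wiberg bond order in the IAO basis, by charge the IAO charge, at B3LYP-D3(BJ)/def2-SVP. At the saddle point I read an S6-O2 bond order of 0.35 at the transition state and an H2-O5 bond order of 0.12. The two breaking bonds stand at an O2-H2 bond order of 0.73 and an O2-O8 bond order of 0.49.

I put these on a common scale, one bond at a time. O2-O8 has covered 49% of the way to its product bond order. S6-O2 has covered 32% of the way to its product bond order. H2-O5 has covered 9% of the way to its product bond order. O2-H2 has covered 7% of the way to its product bond order. The four forming and breaking bonds have made 24% of their change in bond order on average. The blind forecast that the transition state would be central does not hold: this is an early transition state.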